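Let us begin with the ring of five reacting atoms in the step `CC[N+:5](=[CH2:4])[O-:9].C[C:3](C)=[CH:1]OC(F)(F)F>>CC[N:5]1[CH2:4][C@@H:1](OC(F)(F)F)[C:3](C)(C)[O:9]1`. On the board we circle C4, N5 and O9 in one partner, and C1 and C3 in the other. In the left-hand molecule, C4 is a methylene end, drawn double to N5. N5 carries the positive charge and an ethyl group, and O9, bonded to N5, carries the negative charge. In the other molecule, C1 and C3 share the double bond. C3 bears two methyl groups, and C1 bears one hydrogen and the trifluoromethoxy group.

The step drawn here, read from left to right, is a 1,3-dipolar cycloaddition of a nitrone to an alkene.

Reading across the arrow, two bonds form: C4-C1 and O9-C3. C4-N5 drops to a single bond, and C1-C3 drops to a single bond. The drawn product is a saturated ring of five atoms, with N5 bonded to O9 and to C4, and the ethyl group still on N5. C3 now holds O9 and both methyl groups, and C1 holds the trifluoromethoxy group. The formal charges on N5 and O9 are gone in the drawn product. The path we follow is the exo one, with the trifluoromethoxy group as the reference.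

We take the numbers now, one question at a time. For the numbers ahead, unless the sentence names something else, read every energy as electronic energy at B3LYP-D3(BJ)/def2-SVP in the gas phase and every barrier as measured from the complex of the two partners. Throughout, the bond orders are of Wiberg's kind, in the IAO basis and the charges are IAO charges.

We put our finger on two pairs of atoms, C4 with C1 and O9 with C3. At 1% of the stretch of the path in which the bonds change, the electronic energy at B3LYP-D3(BJ)/def2-SVP in the gas phase is 8.9 kcal/mol above the complex of the two partners, with C4-C1 at 2.73 Å (bond order 0.05), O9-C3 at 2.56 Å (0.05).

Where does the transition state lie? The transition state lies at 48% of the stretch of the path in which the bonds change.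

How high is that barrier? The calculation gives an 18.0 kcal/mol barrier at B3LYP-D3(BJ)/def2-SVP in the gas phase, in electronic energy, above the complex of the two partners, and beside it stands a 20.6 kcal/mol barrier at ωB97M-V/def2-TZVP//B3LYP-D3(BJ)/def2-SVP in the gas phase, in electronic energy, above the complex of the two partners.

How far have the two forming bonds come at the transition state? Early or late is judged here by the bond orders: on average the two forming bonds have come 37% of their way at the transition state (early under 40%, late over 60%), which makes it early; the place on the way, in per cent of the stretch, is a second measure. The path has a single stage.

Beyond the transition state, we look again at C4-C1 and O9-C3. At 97% of the stretch of the path in which the bonds change, the electronic energy at B3LYP-D3(BJ)/def2-SVP in the gas phase is 11.6 kcal/mol below the complex of the two partners, with C4-C1 at 1.60 Å (bond order 0.94), O9-C3 at 1.63 Å (0.82). From the point at 97% of that stretch the energy has 10.1 kcal/mol yet to fall to the minimum at the product end of the path. The step comes with a -21.7 kcal/mol reaction energy at B3LYP-D3(BJ)/def2-SVP in the gas phase, in electronic energy, between the minima at the two ends of the path.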